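What sits on the reacting atoms? In `CS(=O)(=O)[N:1]=[N+:7]=[N-:4]` a methanesulfonyl group sits on N1, at one end of the azide chain, and N4 stands bare at the other end. In `c1cc([C:8]#[CH:3])co1` a furan ring sits on C8 of the triple bond, while C3 carries a hydrogen.

What does the drawing ask of these two molecules? It reads `CS(=O)(=O)[N:1]=[N+:7]=[N-:4].c1cc([C:8]#[CH:3])co1>>CS(=O)(=O)[n:1]1[n:7][n:4][c:8](-c2ccoc2)[cH:3]1`. Two bonds must form, N1-C3 and N4-C8. The product `CS(=O)(=O)n1cc(-c2ccoc2)nn1` holds a five-membered ring of three nitrogens and two carbons.

As drawn, from left to right, this step is a 1,3-dipolar cycloaddition of an azide to an alkyne.

What might one foresee from the structures alone? The forecaster reasoned that the methanesulfonyl group would lower the frontier orbitals of the azide. It reasoned that the furan ring would raise the occupied orbitals of the alkyne. That pairing should lower the barrier against an unactivated azide and alkyne. The forecaster thought that joining the more nucleophilic C3 to N1 would leave this stabilization partial. For the reaction energy, the forecaster reasoned that trading the triple bond and the cumulated azide for a ring with two new sigma bonds should run downhill. It reasoned that the sulfonyl group on the ring nitrogen would take away a little of the stabilization of that ring.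

How high is the barrier? For all that comes now, unless the sentence names something else, read every energy as electronic energy at ωB97M-V/def2-TZVP on geometries from B3LYP-D3(BJ)/def2-SVP in the gas phase and every barrier as measured from the separated molecules. The calculation arrives at a barrier of 19.9 kcal/mol at ωB97M-V/def2-TZVP//B3LYP-D3(BJ)/def2-SVP in the gas phase, in electronic energy, above the separated molecules. The blind forecast of 22.0 kcal/mol for the barrier in electronic energy above the separated molecules at ωB97M-V/def2-TZVP//B3LYP-D3(BJ)/def2-SVP in the gas phase lies 2.1 kcal/mol over the calculated value.

What happens to this number as the kind of energy changes? The first correction yields a barrier of 20.6 kcal/mol at ωB97M-V/def2-TZVP//B3LYP-D3(BJ)/def2-SVP in the gas phase, in electronic energy with zero-point energy, above the separated molecules. The next rung is a barrier of 20.3 kcal/mol at ωB97M-V/def2-TZVP//B3LYP-D3(BJ)/def2-SVP in the gas phase, in enthalpy, above the separated molecules. The step to free energy brings a barrier of 33.0 kcal/mol at ωB97M-V/def2-TZVP//B3LYP-D3(BJ)/def2-SVP in the gas phase, in free energy (harmonic, 1 atm), above the separated molecules.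

The treatment of low modes after Grimme gives each vibration an entropy between that of a harmonic oscillator and that of a free rotor, the closer to the rotor the softer the vibration, while zero-point energy and enthalpy stay harmonic. With it the saddle point stands at a barrier of 34.0 kcal/mol at ωB97M-V/def2-TZVP//B3LYP-D3(BJ)/def2-SVP in the gas phase, in free energy (low modes after Grimme, 1 atm), above the separated molecules.

What does the standard state do? The change of state gives a barrier of 31.1 kcal/mol at ωB97M-V/def2-TZVP//B3LYP-D3(BJ)/def2-SVP in the gas phase, in free energy (harmonic, 1 M), above the separated molecules. The Grimme counterpart is a barrier of 32.1 kcal/mol at ωB97M-V/def2-TZVP//B3LYP-D3(BJ)/def2-SVP in the gas phase, in free energy (low modes after Grimme, 1 M), above the separated molecules.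

From where is the climb counted? The two partners can also start from the complex that they form, and that zero gives a barrier of 24.1 kcal/mol at ωB97M-V/def2-TZVP//B3LYP-D3(BJ)/def2-SVP in the gas phase, in electronic energy, above the complex of the two partners. Counted from the complex of the two partners the barrier in electronic energy at B3LYP-D3(BJ)/def2-SVP in the gas phase is 7.4 kcal/mol higher than counted from the separated molecules. The depth of the complex is no sharp number here: in a double-zeta basis close partners borrow each other's basis functions, and that lowers both the complex and the transition state by a few kcal/mol against the separated molecules.

Where does the step lead? The path shows a -62.2 kcal/mol reaction energy at ωB97M-V/def2-TZVP//B3LYP-D3(BJ)/def2-SVP in the gas phase, in electronic energy, between the minima at the two ends of the path. The geometry method shows a -60.5 kcal/mol reaction energy at B3LYP-D3(BJ)/def2-SVP in the gas phase, in electronic energy, between the minima at the two ends of the path. The full step has a -66.4 kcal/mol reaction energy at ωB97M-V/def2-TZVP//B3LYP-D3(BJ)/def2-SVP in the gas phase, in electronic energy, between the separate, relaxed molecules of the two sides. The blind forecast of -52.0 kcal/mol for the reaction energy in electronic energy between the separate, relaxed molecules of the two sides at ωB97M-V/def2-TZVP//B3LYP-D3(BJ)/def2-SVP in the gas phase lies 14.4 kcal/mol over the calculated value.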